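What happens to the barrier when the hydrogen on the aldehyde carbon is replaced by a trifluoromethyl group?

Let's begin with the drawing, taking the trifluoromethyl member as written: `CC(C)[C:3]([C:7](C)=[O:5])=[C:2]=[O:10].FC(F)(F)[CH:1]=[O:8]>>CC(C)[C:3]1=[C:7](C)[O:5][C@@H:1](C(F)(F)F)[O:8][C:2]1=[O:10]`. One partner is `C[C:7](=[O:5])[C:3](=[C:2]=[O:10])C(C)C`, where C3 carries an isopropyl group and joins C2 to C7. C7 carries a methyl group and O5, and C2 carries O10. The other partner is the aldehyde `[O:8]=[CH:1]C(F)(F)F`, with C1 bonded to O8. In the hydrogen member the aldehyde is `[CH2:1]=[O:8]`, and everything else stays as drawn. Two bonds form, O5-C1 and C2-O8. The product as drawn is a six-membered ring. The group that varies stands directly on C1, an atom that gains a bond.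

From these structures alone, a forecaster reasoned as follows. The forecaster pictured O5 attacking C1 with O8 leaning onto C2. The forecaster reasoned that the barrier should depend mainly on how easily C1 accepts O5. Hydrogen should leave C1 an ordinary electrophile. It expected the trifluoromethyl group to pull electron density out of the carbonyl and make C1 a much better acceptor. The forecaster judged a less donating lone pair on O8 to be the weaker effect. The forecaster concluded that the trifluoromethyl member would have the lower barrier, and it guessed the size of the gap.

The level is ωB97M-V/def2-TZVP//B3LYP-D3(BJ)/def2-SVP in the gas phase and the energies are given in electronic energy, unless something else is named; a barrier is counted from the separated molecules. The blind forecast that the trifluoromethyl member would have the lower barrier holds: the barrier in electronic energy above the separated molecules at ωB97M-V/def2-TZVP//B3LYP-D3(BJ)/def2-SVP in the gas phase for the trifluoromethyl member, 4.6 kcal/mol, is lower than that for the hydrogen member, 7.6 kcal/mol. Set member against member, the barrier in electronic energy above the separated molecules at ωB97M-V/def2-TZVP//B3LYP-D3(BJ)/def2-SVP in the gas phase of the trifluoromethyl member lies 3.0 kcal/mol below that of the hydrogen member. On the size of that gap, the blind forecast of 3.0 kcal/mol for the gap by which the trifluoromethyl member would lie below the other, both barriers taken in electronic energy above the separated molecules at ωB97M-V/def2-TZVP//B3LYP-D3(BJ)/def2-SVP in the gas phase, came out exactly right, which counts as a hit.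

Now we can open up the two transition states, one bond at a time. Charges are IAO charges and bond orders are Wiberg bond orders in the IAO basis, at B3LYP-D3(BJ)/def2-SVP. The varied group stands on C1. The bond to ask about next is O5-C1, and here the share of its change in bond order that O5-C1 has made at the transition state of the hydrogen member, 20%, is smaller than that at the transition state of the trifluoromethyl member, 27%. Turning to the other new bond and two of the atoms that gain a bond, the two members are about the same in the share of its change in bond order that C2-O8 has made, the charge on O5 and the charge on C2, all at the transition state. Within the hydrogen member, O5-C1 and C2-O8 are about equally far along at the transition state of the hydrogen member.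

Next, look at the two atoms of the aldehyde carbonyl. At the carbon, the charge on C1 at the transition state of the hydrogen member, 0.17 e, is more negative than that at the transition state of the trifluoromethyl member, 0.24 e. At the oxygen, the charge on O8 at the transition state of the hydrogen member, -0.41 e, is more positive than that at the transition state of the trifluoromethyl member, -0.44 e. As for the place of the saddle point on the path, the transition state is early in both members.

Now go to the end of the step, where the ring stands closed: the reaction energy in electronic energy between the separate, relaxed molecules of the two sides at ωB97M-V/def2-TZVP//B3LYP-D3(BJ)/def2-SVP in the gas phase for the hydrogen member, -34.7 kcal/mol, is lower than that for the trifluoromethyl member, -32.9 kcal/mol. One more pair of barriers remains for you to compare with the first: the barrier in electronic energy above the separated molecules at B3LYP-D3(BJ)/def2-SVP in the gas phase for the trifluoromethyl member, -0.7 kcal/mol, is lower than that for the hydrogen member, 3.2 kcal/mol.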